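`C1COC(/[CH:5]=[CH:1]/[CH2:2][O:4][C:3]#[N:7])O1`

Student: Which bonds change when this cyanate rearranges, and what does the calculation say about its barrier?

Tutor: O4 carries the cyano group and C5 carries a ring with two oxygens, as drawn in `C1COC(/[CH:5]=[CH:1]/[CH2:2][O:4][C:3]#[N:7])O1>>C1COC([C@@H:5]([N:7]=[C:3]=[O:4])[CH:1]=[CH2:2])O1`. The step drawn here, read from left to right, is a [3,3]-sigmatropic rearrangement of an allylic cyanate or thiocyanate to an isocyanate or isothiocyanate.

The chain of the reactant runs from that ring through C5 and C1 to C2, then through O4 to C3 and N7. C5 and C1 share the carbon-carbon double bond, and each of them bears one hydrogen. C2 is a methylene carbon, bonded to C1 on one side and to O4 on the other. O4 links this allyl unit to C3, and C3 is triply bonded to N7, which ends the chain. The ring on C5 has five atoms: two oxygens, the carbon between them, and two methylene carbons that close it. The carbon between the two oxygens is the atom bonded to C5, and this ring keeps all its bonds in the step.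

One bond forms and one breaks: N7-C5 forms, and O4-C2 breaks. C1-C5 drops to a single bond, and C2-C1 rises to a double bond. C3-O4 rises to a double bond, and N7-C3, a triple bond in the reactant, drops to a double bond. At the saddle point the reacting atoms C5, C1, C2, O4, C3 and N7 form a ring of six atoms.

The product `[CH2:2]=[CH:1][C@H:5]([N:7]=[C:3]=[O:4])C1OCCO1` has an isocyanate group bonded through N7 to C5, and a terminal vinyl group of C1 and C2 on that same carbon. C5 now bears four different groups: hydrogen, N7, C1 and the ring carbon.

In this class one molecule passes through the saddle point; level, geometries and harmonic frequencies: B3LYP-D3(BJ)/def2-SVP, gas phase; both barriers count from the reactant at its lowest located minimum. The energy that vibrations keep at absolute zero, the zero-point energy, differs between starting point and saddle point: that difference is added. This reaction's barrier: 14.2 kcal/mol in electronic energy, 12.9 kcal/mol with zero-point energy; the correction is -1.3 kcal/mol. Over 168 counted reactions of the class: a median of -0.9 kcal/mol, -1.4 kcal/mol to -0.6 kcal/mol for four in five. Among these reactions a correction of -0.9 kcal/mol brought the electronic barrier to the one with zero-point energy, within a margin of 0.5 kcal/mol, in at least four cases in five. What the median correction gives here, 13.3 kcal/mol, misses the computed 12.9 kcal/mol by 0.4 kcal/mol: inside the margin.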